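Which bonds are made and broken, and between which labelled atoms, in the step `Cc1ccc([C:7](/[CH:3]=[C:2](/C)[O:8][C:5](C)=O)=[O:4])cc1>>Cc1ccc(/[C:7](=[CH:3]/[C:2](C)=[O:8])[O:4][C:5](C)=O)cc1`? The step drawn here, read from left to right, is a 1,5-shift of an acyl group between the two oxygens of an enol ester of a 1,3-dicarbonyl compound. The bond O4-C5 has to form and the bond O8-C5 breaks. These are the only two bonds that are made or broken outright, and both involve C5, the carbonyl carbon of the acetyl group. Four further bonds change order along the chain of reacting atoms O4, C7, C3, C2 and O8.

In the reactant, C7 is a ketone carbon: it carries the para-tolyl group, a double bond to O4 and a single bond to C3. C3 bears one hydrogen and is joined to C2 by a double bond. C2 carries a methyl group and O8. O8 links C2 to C5, which makes O8 the ester oxygen of the enol ester and O4 the ketone oxygen. Besides its two bonds to the chain oxygens, in turn, C5 bears a methyl group and its own carbonyl oxygen, and both stay on C5 on each side of the arrow.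

Between the two structures, O4-C7 drops to a single bond, C7-C3 rises to a double bond, C3-C2 drops to a single bond and C2-O8 rises to a double bond. The product is again an enol ester, now with the acetyl group on O4. C7 bears the para-tolyl group, O4 and the double bond to C3, and C2 is the carbonyl carbon of a methyl ketone, with O8 as its oxygen.

Counted from the reactant at its lowest located minimum: electronic energies, gas phase, geometries from B3LYP-D3(BJ)/def2-SVP throughout. From B3LYP-D3(BJ)/def2-SVP to B3LYP-D3(BJ)/def2-TZVP this step's barrier goes from 11.8 kcal/mol to 11.6 kcal/mol: by -0.2 kcal/mol. Its class, 208 steps computed alike, has a median of -0.1 kcal/mol for that change, with eight of ten from -0.5 kcal/mol to +0.7 kcal/mol: this step lies inside that span. The class's median move, -0.1 kcal/mol, is small: what counts on a next step of this class computed alike is the allowance: the barrier at B3LYP-D3(BJ)/def2-SVP with the median added came within 0.8 kcal/mol of the barrier at B3LYP-D3(BJ)/def2-TZVP in eight of ten or more of these steps. On this step itself 11.8 kcal/mol with the median added gives 11.7 kcal/mol, 0.1 kcal/mol from the 11.6 kcal/mol at B3LYP-D3(BJ)/def2-TZVP: within that allowance; with nothing added the two barriers lie 0.2 kcal/mol apart; this step is itself among the 208 steps counted.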